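How high is the barrier to the single new carbon-carbon bond in this step? `c1cc(C(=O)N(C[CH:3]=[CH2:2])c2ncc(c[c:9]2)N=C2NCCN2)ccc1N=C1NCCN1>>c1(N=C2NCCN2)c[c:9]2[CH2:2][CH:3]CN(c2nc1)C(c1ccc(cc1)N=C1NCCN1)=O`

As drawn, the step is an attack of an aryl radical on an allyl group that closes a six-membered ring.

Start with the drawing. The reactant has its radical centre at C9, a carbon of the pyridine ring. Next to C9 stands the ring carbon that holds the amide nitrogen. That nitrogen also bears a carbonyl group and the allyl group, whose double bond joins C3 to the methylene end, C2. The pyridine ring and the benzene ring on the carbonyl group each carry a cyclic guanidine group. C2-C9 forms. No bond is drawn breaking. C2-C3 becomes single, and the product has its radical centre on C3. The product holds a new six-membered ring.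

Two questions about geometry come next. How long is the forming bond at the saddle point? And how does the allyl double bond change across the three structures?

For the forming bond, the optimised structures have C2-C9 measuring 2.31 Å at the saddle point, and next to it C2-C9 measuring 1.51 Å at the product end. For the allyl bond, the computation yields C2-C3 of length 1.32 Å at the path's start, C2-C3 measuring 1.35 Å at the saddle point and C2-C3 measuring 1.49 Å in the path's last minimum.

On to the climb: values are gas-phase free energy (Grimme's treatment of low modes, at 298 K and 1 atm), counted from the path's first minimum. The structures and energies were obtained with a neural network potential named OrbMol v2. The ring closure here comes with a barrier of 6.1 kcal/mol. The barrier is that of one starting conformer.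

Where does the step finish? The calculation assigns it a reaction energy that comes to -36.5 kcal/mol from start to end of the path. The potential approximates ωB97M-V with def2-TZVPD.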